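`O=[C:2]1[CH:4]=[C:7](C2OCCO2)[C@H:3]1Cl`

Four bonds matter here, C2-C3, C2-C4, C7-C3 and C4-C7, and they all sit in `O=[C:2]1[CH:4]=[C:7](C2OCCO2)[C@H:3]1Cl>>O=[C:2]=[CH:4]/[C:7](C1OCCO1)=[CH:3]/Cl`. C2-C3 breaks, and that opens the four-membered ring. C2-C4 rises to a double bond, C7-C3 rises to a double bond, and C4-C7 drops to a single bond. C2 ends up with double bonds to both oxygen and C4. C3 keeps its chlorine and is now the end of a double bond to C7. The ring with two oxygens stands on C7 in both drawings and stays untouched.

As drawn, from left to right, this step is an electrocyclic ring opening of a cyclobutenone to a vinylketene.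

I make compounds, I don't model them, and my questions are plain ones. How high is the pass from the ring to the open chain? Does the open chain end up below the ring? And how much of my answer hangs on the method I pick?

The saddle point and the minima on both sides were optimised at B3LYP-D3(BJ)/def2-SVP, in gas phase. What follows is electronic energy at B3LYP-D3(BJ)/def2-SVP in the gas phase wherever nothing else is named, with each barrier counted from the reactant at its lowest located minimum.

For the ring opening, the calculation finds a barrier in electronic energy above the reactant at its lowest located minimum at B3LYP-D3(BJ)/def2-SVP in the gas phase that comes to 23.1 kcal/mol. For the whole step, from ring to open chain, there is a reaction energy of -7.2 kcal/mol in electronic energy between the separate, relaxed molecules of the two sides at B3LYP-D3(BJ)/def2-SVP in the gas phase.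

Take M06-2X/6-311+G(d,p) to begin with. The ring opening now carries a barrier in electronic energy above the reactant at its lowest located minimum at M06-2X/6-311+G(d,p)//B3LYP-D3(BJ)/def2-SVP in the gas phase that comes to 25.5 kcal/mol. The whole step comes out with a reaction energy of -5.0 kcal/mol in electronic energy between the separate, relaxed molecules of the two sides at M06-2X/6-311+G(d,p)//B3LYP-D3(BJ)/def2-SVP in the gas phase. In electronic energy in the gas phase, the change from B3LYP-D3(BJ)/def2-SVP to M06-2X/6-311+G(d,p)//B3LYP-D3(BJ)/def2-SVP raises the barrier, counted from the reactant at its lowest located minimum, by 2.4 kcal/mol.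

Now the same step with ωB97X-D/6-311+G(d,p). Here the ring opening carries a barrier in electronic energy above the reactant at its lowest located minimum at ωB97X-D/6-311+G(d,p)//B3LYP-D3(BJ)/def2-SVP in the gas phase that comes to 26.6 kcal/mol. From ring to open chain, the step has a reaction energy of -2.0 kcal/mol in electronic energy between the separate, relaxed molecules of the two sides at ωB97X-D/6-311+G(d,p)//B3LYP-D3(BJ)/def2-SVP in the gas phase. In electronic energy in the gas phase, the change from B3LYP-D3(BJ)/def2-SVP to ωB97X-D/6-311+G(d,p)//B3LYP-D3(BJ)/def2-SVP raises the barrier, counted from the reactant at its lowest located minimum, by 3.5 kcal/mol.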